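What sits on the reacting carbons of `C[C@:6]12C[C@H](C(N)=O)[C@H:5]([N:2]=[N:8]1)[N:7]=[N:9]2>>C[C:6]1=[N:8][N:2]=[CH:5][C@@H](C(N)=O)C1.[N:7]#[N:9]`? C6 carries a methyl group and C5 a single hydrogen; the neighbour of C5 is a ring carbon bearing a primary amide group, and the neighbour of C6 is a methylene carbon that links to that same amide-bearing carbon. The step drawn here, read from left to right, is a retro-Diels-Alder loss of dinitrogen from the bicyclic adduct of an azine and an alkene. What are you looking at in the reactant? C6 and C5 are its two bridgehead carbons, and three bridges join them: N8 and N2 with a double bond between them, N9 and N7 with another, and the two-carbon bridge with the amide. Any two of these bridges close a six-membered ring. Which bonds go? C6-N9 breaks and N7-C5 breaks, and N7 and N9 leave as dinitrogen, `[N:7]#[N:9]`, where N9-N7 is now a triple bond. And what is new in the ring left behind, `C[C:6]1=[N:8][N:2]=[CH:5][C@@H](C(N)=O)C1`? N2-N8 drops to a single bond, while C6-N8 and C5-N2 each rise to a double bond. The geometries come from B3LYP-D3(BJ)/def2-SVP; the barriers, electronic energies in the gas phase, count from the reactant at its lowest located minimum. This step's barrier reads 9.4 kcal/mol at B3LYP-D3(BJ)/def2-SVP and 8.1 kcal/mol at B3LYP-D3(BJ)/def2-TZVP, a move by -1.3 kcal/mol. Eight of ten of the 376 steps of its class computed alike show a move between -1.5 kcal/mol and -1.1 kcal/mol, with a median of -1.3 kcal/mol: this step lies inside that span. Take the barrier at B3LYP-D3(BJ)/def2-SVP of a next step computed alike and add the median of its class; the barrier at B3LYP-D3(BJ)/def2-TZVP should lie within 0.2 kcal/mol of that: of the steps counted, eight of ten or more bear that out. Left as it stands, this step's 9.4 kcal/mol at B3LYP-D3(BJ)/def2-SVP lies 1.3 kcal/mol from its barrier at B3LYP-D3(BJ)/def2-TZVP; adding the median gives 8.1 kcal/mol and leaves 0.0 kcal/mol: within the allowance. This step is one of the 376 steps counted.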